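`C1CC1[C:8]([CH:3]=[CH2:9])=[CH2:6].FC(F)[CH:2]=[O:7]`

The ring of atoms in which the bonds change has six members, C6, C8, C3, C9, O7 and C2, in the reaction `C1CC1[C:8]([CH:3]=[CH2:9])=[CH2:6].FC(F)[CH:2]=[O:7]>>FC(F)[C@H:2]1[CH2:6][C:8](C2CC2)=[CH:3][CH2:9][O:7]1`. The step drawn here, read from left to right, is a hetero-Diels-Alder reaction of a diene with a heterodienophile. C8 carries the cyclopropyl group and C2 the difluoromethyl group. The two ends of the diene, C6 and C9, meet C2 and O7 of the carbonyl group. C6-C2 forms and C9-O7 forms, and these two new bonds close the ring. In the same step, C2-O7 drops to a single bond, C6-C8 and C3-C9 drop to single bonds, and C8-C3 rises to a double bond. The product is a six-membered ring holding one oxygen atom, with its double bond between C8 and C3. The transition state is exo, with difluoromethyl as the reference group.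

How high is the climb to this saddle point? Does that height stay one number when the kind of energy changes, and what becomes of it on the same geometries at other levels? The setting, unless another is named: electronic energy, ωB97M-V/def2-TZVP//B3LYP-D3(BJ)/def2-SVP, the gas phase, with a barrier measured from the separated molecules. The calculation finds a 16.9 kcal/mol barrier above the separated molecules, in electronic energy at ωB97M-V/def2-TZVP//B3LYP-D3(BJ)/def2-SVP in the gas phase. The vibrations enter through their zero-point energy, which brings an 18.9 kcal/mol barrier above the separated molecules, in electronic energy with zero-point energy at ωB97M-V/def2-TZVP//B3LYP-D3(BJ)/def2-SVP in the gas phase. The next kind of energy is enthalpy, with an 18.0 kcal/mol barrier above the separated molecules, in enthalpy at ωB97M-V/def2-TZVP//B3LYP-D3(BJ)/def2-SVP in the gas phase. Free energy comes next, with a 32.1 kcal/mol barrier above the separated molecules, in free energy (harmonic, 1 atm) at ωB97M-V/def2-TZVP//B3LYP-D3(BJ)/def2-SVP in the gas phase. The treatment of low modes after Grimme places the entropy of each vibration between that of a harmonic oscillator and that of a free rotor, closer to the rotor the softer the vibration, while zero-point energy and enthalpy stay harmonic. That treatment yields a 32.8 kcal/mol barrier above the separated molecules, in free energy (low modes after Grimme, 1 atm) at ωB97M-V/def2-TZVP//B3LYP-D3(BJ)/def2-SVP in the gas phase. A change of standard state gives a 30.2 kcal/mol barrier above the separated molecules, in free energy (harmonic, 1 M) at ωB97M-V/def2-TZVP//B3LYP-D3(BJ)/def2-SVP in the gas phase. The same standard state with the low modes after Grimme gives a 30.9 kcal/mol barrier above the separated molecules, in free energy (low modes after Grimme, 1 M) at ωB97M-V/def2-TZVP//B3LYP-D3(BJ)/def2-SVP in the gas phase.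

The geometries now stay fixed and the level of the energy changes. On the geometries optimised at B3LYP-D3(BJ)/def2-SVP, the saddle point's and those of the minima on both sides, the barrier in electronic energy above the separated molecules in the gas phase comes to 10.3 kcal/mol at B3LYP-D3(BJ)/def2-SVP, 15.9 kcal/mol at B3LYP/6-31G(d), 9.4 kcal/mol at B3LYP-D3(BJ)/6-31G(d), 15.0 kcal/mol at M06-2X/6-311+G(d,p) and 16.9 kcal/mol at ωB97M-V/def2-TZVP. How far does each level sit from the level of the geometries? Going from B3LYP-D3(BJ)/def2-SVP to B3LYP/6-31G(d)//B3LYP-D3(BJ)/def2-SVP, in electronic energy in the gas phase, raises the barrier, counted from the separated molecules, by 5.6 kcal/mol. Next, going from B3LYP-D3(BJ)/def2-SVP to B3LYP-D3(BJ)/6-31G(d)//B3LYP-D3(BJ)/def2-SVP, in electronic energy in the gas phase, moves the barrier, counted from the separated molecules, by 0.9 kcal/mol: the two values count as about the same. For the third pair, going from B3LYP-D3(BJ)/def2-SVP to M06-2X/6-311+G(d,p)//B3LYP-D3(BJ)/def2-SVP, in electronic energy in the gas phase, raises the barrier, counted from the separated molecules, by 4.7 kcal/mol.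

The step has a reaction energy of -29.0 kcal/mol between the minima at the two ends of the path, in electronic energy at ωB97M-V/def2-TZVP//B3LYP-D3(BJ)/def2-SVP in the gas phase. It shows a reaction energy of -26.9 kcal/mol between the minima at the two ends of the path, in electronic energy at B3LYP-D3(BJ)/def2-SVP in the gas phase.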